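`C[Si:8](C)(C)[C:1](c1cc(F)cc(F)c1)=[O:5]`

Start at the carbonyl carbon C1 of the molecule on the left: it carries a trimethylsilyl group through Si8 and a phenyl ring with two fluorine atoms, both meta to C1. The ring positions on either side of the point where C1 is attached carry hydrogen. The carbonyl oxygen O5 is the neighbour of C1 and has nothing else on it. The step as drawn is `C[Si:8](C)(C)[C:1](c1cc(F)cc(F)c1)=[O:5]>>C[Si:8](C)(C)[O:5][C:1]c1cc(F)cc(F)c1`. As drawn, from left to right, this step is a 1,2-shift of silicon from carbon to oxygen in an acylsilane. The molecule on the left is an acylsilane, a ketone-like compound with silicon in place of one of the two carbon groups on the carbonyl. The molecule on the right is a siloxycarbene, an isomer of it with the same atoms and no formal charge on any of them. Its C1 is a divalent carbon with no hydrogen, drawn as a carbene centre. The new bond on the product side is Si8-O5, and it turns O5 into the oxygen of a silyl ether link. The bond that is gone is Si8-C1, which leaves C1 without silicon. The carbonyl link C1-O5 drops to a single bond. Energies, geometries and harmonic frequencies alike come from B3LYP-D3(BJ)/def2-SVP, gas phase; throughout this class one molecule becomes another; the two reaction energies told here are taken between the reactant and the product, each at its lowest located minimum, as the product side's energy less the reactant side's. This step's reaction energy is 28.3 kcal/mol in electronic energy and 27.4 kcal/mol with zero-point energy: a correction of -0.9 kcal/mol. Zero-point energy is what vibrations hold even at absolute zero; the number of molecules stays the same, so no free motion is traded for vibration: the correction comes from vibrations that have grown stiffer or softer. Class aside, over 14,077 computed steps in which one molecule becomes another, none larger than 26 non-hydrogen atoms, around a median of 0.0 kcal/mol, four in five of the corrections lie from -0.9 kcal/mol to +1.8 kcal/mol; so a step of no known class is estimated by its electronic reaction energy unchanged, with 1.8 kcal/mol as the margin. For the 105 steps counted in this class alone the correction has a median of -0.7 kcal/mol and spans -0.9 kcal/mol to -0.3 kcal/mol in four cases of five; the step told here stands at the lower end of that range. The reaction energy with zero-point energy of a further step of this class is estimated by its electronic reaction energy less 0.7 kcal/mol, the margin being 0.4 kcal/mol, that range's farthest reach from its median; the margins told here describe the correction's spread, not the reaction energy's accuracy. Here the rule by the count of molecules leaves 28.3 kcal/mol as it stands, and the calculation gives 27.4 kcal/mol: a gap of 0.9 kcal/mol, inside that rule's margin of 1.8 kcal/mol. The class's rule on this step: 28.3 kcal/mol less 0.7 kcal/mol gives 27.6 kcal/mol, 0.2 kcal/mol from the computed 27.4 kcal/mol, inside the class's margin of 0.4 kcal/mol; here the class's rule comes nearer.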